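Both partners are ketenes as drawn. In `CC=[C:9]=[O:7]` C9 is doubly bonded to O7 and, on its other side, to a carbon bearing a methyl group and a hydrogen. In `C[C:8](F)=[C:5]=O` C8 itself carries a methyl group and a fluorine, and its double bond runs to C5, which holds the second ketene oxygen. The methyl group of the first partner stands one carbon away from C9, while that of the second stands directly on C8. Linking the partners takes two new bonds: C8-C9 forms and C5-O7 forms. C8-C5 drops to a single bond, and C9-O7 drops to a single bond. In `C/C=[C:9]1\[O:7][C:5](=O)[C@:8]1(C)F` these four atoms make up a four-membered ring: C9 carries the exocyclic double bond to the carbon with the methyl group, C5 keeps its carbonyl oxygen, and C8 keeps its methyl group and fluorine.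

The step drawn here, read from left to right, is a [2+2] cycloaddition of two ketenes to a 4-alkylidene beta-lactone (the diketene type).

The saddle point and the minima on both sides of it were optimised at B3LYP-D3(BJ)/def2-SVP in gas phase, and every other level below is a single point on those geometries. How high is the barrier at that level, what reaction energy belongs with it, and how far from those numbers do the other levels stand? What follows concerns this one saddle point, and it names no level as right.

Throughout, energies are given in electronic energy at B3LYP-D3(BJ)/def2-SVP in the gas phase, unless something else is named, and a barrier is counted from the separated molecules. For the level of the geometry, the calculation gives a 10.9 kcal/mol barrier in electronic energy above the separated molecules at B3LYP-D3(BJ)/def2-SVP in the gas phase. The overall step comes with a reaction energy of -42.1 kcal/mol in electronic energy between the separate, relaxed molecules of the two sides at B3LYP-D3(BJ)/def2-SVP in the gas phase.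

Now the single points, beginning with two levels that differ from each other in basis set alone. The one that keeps the basis set of the geometry yields an 8.5 kcal/mol barrier in electronic energy above the separated molecules at PBE0-D3(BJ)/def2-SVP//B3LYP-D3(BJ)/def2-SVP in the gas phase. Its overall step comes with a reaction energy of -49.6 kcal/mol in electronic energy between the separate, relaxed molecules of the two sides at PBE0-D3(BJ)/def2-SVP//B3LYP-D3(BJ)/def2-SVP in the gas phase. Set against B3LYP-D3(BJ)/def2-SVP, PBE0-D3(BJ)/def2-SVP//B3LYP-D3(BJ)/def2-SVP lowers the barrier, counted from the separated molecules, by 2.4 kcal/mol, both in electronic energy in the gas phase.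

Its partner, with the other basis set, places the saddle point at a 10.5 kcal/mol barrier in electronic energy above the separated molecules at PBE0-D3(BJ)/def2-TZVP//B3LYP-D3(BJ)/def2-SVP in the gas phase. The overall step here carries a reaction energy of -45.2 kcal/mol in electronic energy between the separate, relaxed molecules of the two sides at PBE0-D3(BJ)/def2-TZVP//B3LYP-D3(BJ)/def2-SVP in the gas phase. Set against B3LYP-D3(BJ)/def2-SVP, PBE0-D3(BJ)/def2-TZVP//B3LYP-D3(BJ)/def2-SVP moves the barrier, counted from the separated molecules, by 0.3 kcal/mol, which counts as about the same, both in electronic energy in the gas phase.

Three levels remain, and the last two of them share one basis set. The first of the three yields a 13.2 kcal/mol barrier in electronic energy above the separated molecules at M06-2X/6-311+G(d,p)//B3LYP-D3(BJ)/def2-SVP in the gas phase. What reaction energy belongs to it? The step comes with a reaction energy of -41.6 kcal/mol in electronic energy between the separate, relaxed molecules of the two sides at M06-2X/6-311+G(d,p)//B3LYP-D3(BJ)/def2-SVP in the gas phase. Set against B3LYP-D3(BJ)/def2-SVP, M06-2X/6-311+G(d,p)//B3LYP-D3(BJ)/def2-SVP raises the barrier, counted from the separated molecules, by 2.3 kcal/mol, both in electronic energy in the gas phase.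

The second of the three puts the saddle point at a 15.8 kcal/mol barrier in electronic energy above the separated molecules at ωB97X-D/def2-TZVP//B3LYP-D3(BJ)/def2-SVP in the gas phase. For the overall step it has a reaction energy of -41.6 kcal/mol in electronic energy between the separate, relaxed molecules of the two sides at ωB97X-D/def2-TZVP//B3LYP-D3(BJ)/def2-SVP in the gas phase. Set against B3LYP-D3(BJ)/def2-SVP, ωB97X-D/def2-TZVP//B3LYP-D3(BJ)/def2-SVP raises the barrier, counted from the separated molecules, by 4.9 kcal/mol, both in electronic energy in the gas phase.

The series closes with a 14.0 kcal/mol barrier in electronic energy above the separated molecules at ωB97M-V/def2-TZVP//B3LYP-D3(BJ)/def2-SVP in the gas phase. Beside it stands a reaction energy of -43.4 kcal/mol in electronic energy between the separate, relaxed molecules of the two sides at ωB97M-V/def2-TZVP//B3LYP-D3(BJ)/def2-SVP in the gas phase. Set against B3LYP-D3(BJ)/def2-SVP, ωB97M-V/def2-TZVP//B3LYP-D3(BJ)/def2-SVP raises the barrier, counted from the separated molecules, by 3.1 kcal/mol, both in electronic energy in the gas phase.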